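Which atoms take part in `COC[C:8](=[CH2:7])[CH2:2][O:4][S@@:5](C)=O>>COC[C:8]([CH2:7][S:5](C)(=O)=[O:4])=[CH2:2]`, and which bonds change between them?

The ring of atoms in which the bonds change has five members at the saddle point: C7, C8, C2, O4 and S5. The step drawn here, read from left to right, is a [2,3] rearrangement of an allyl sulfinate to an allyl sulfone. In the reactant, `[CH2:7]=[C:8](COC)[CH2:2][O:4][S@@:5](C)=O`, S5 is a stereocentre as drawn and carries a methyl group, a doubly bonded oxygen without a label, and O4. O4 links S5 to the methylene carbon C2, C2 is joined to C8, and C8 is double-bonded to the terminal methylene carbon C7. C8 also bears a methoxymethyl group, and C2 and C7 each carry two hydrogens. C2-O4 breaks, and the new bond C7-S5 forms. C7-C8 drops to a single bond. C8-C2 rises to a double bond. O4-S5 rises to a double bond. In the product, `[CH2:2]=[C:8](COC)[CH2:7][S:5](C)(=O)=[O:4]`, S5 bears two doubly bonded oxygens, the methyl group and C7.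

The two barriers are taken from the reactant at its lowest located minimum; one level serves throughout, B3LYP-D3(BJ)/def2-SVP in the gas phase, for geometries and harmonic frequencies too; in this class one molecule passes through the saddle point. The zero-point energy is the vibrational energy left at absolute zero; the saddle point's share less the starting point's is added to the electronic barrier. This step's barrier goes from 38.1 kcal/mol in electronic energy to 36.7 kcal/mol with zero-point energy: by -1.4 kcal/mol. Counted over 98 of the class's steps, the correction has a median of -1.2 kcal/mol; the middle four fifths reach from -1.5 kcal/mol to -0.9 kcal/mol; the step told here lies inside that range. On a further step of the class take 1.2 kcal/mol off the electronic barrier and keep a margin of 0.3 kcal/mol: that held in at least four of five counted steps. What the median correction gives here, 36.9 kcal/mol, misses the computed 36.7 kcal/mol by 0.2 kcal/mol: inside the margin.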